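In `C[C:9](=[CH2:8])[C:2](C)=[O:5].C1[CH:4]=[CH:3]1>>C[C:9]1=[C:2](C)[O:5][C@@H:3]2C[C@@H:4]2[CH2:8]1`, the bonds to be made are C8-C4 and O5-C3. As drawn, from left to right, this step is a hetero-Diels-Alder reaction of a heterodiene with an alkene. The heterodiene `[CH2:8]=[C:9](C)[C:2](C)=[O:5]` is an unsaturated ketone, and its four reacting atoms run from the methylene end C8 through C9 and C2 to the carbonyl oxygen O5. C9 and C2 each carry a methyl group. The alkene `[CH:3]1=[CH:4]C1` is cyclopropene, a three-membered ring of one methylene group and the two doubly bonded carbons C4 and C3. C8-C9 drops to a single bond, C2-O5 drops to a single bond, and C4-C3 drops to a single bond, while C9-C2 rises to a double bond. The product `C[C:9]1=[C:2](C)[O:5][C@@H:3]2C[C@@H:4]2[CH2:8]1` has a new six-membered ring containing oxygen, and this ring shares the C4-C3 bond with the three-membered ring. C3 now bears O5, and C4 now bears C8. B3LYP-D3(BJ)/def2-SVP for energies, geometries and harmonic frequencies alike, ideal gases at 298.15 K and 1 atm each; in this class two molecules meet at the saddle point, and barriers count from the separated molecules. The transition state computed for this step is the exo one; the endo one lies lower in energy. Three terms lead from the electronic barrier to the free energy of activation: zero-point energy, thermal enthalpy, and minus the temperature times the entropy, each as a change. +13.5 kcal/mol: that is the correction of this step, whose barrier is 11.6 kcal/mol in electronic energy and 25.1 kcal/mol in free energy. +13.0 kcal/mol is the entropy term by itself: where two molecules moved and turned freely, one unit does so at the saddle point, and the rest has become vibration. 153 steps of the class are counted: their median correction is +14.6 kcal/mol, and four of five run from +13.8 kcal/mol to +15.5 kcal/mol; this step's correction lies under that range. With 14.6 kcal/mol added, the electronic barrier met the barrier in free energy within 0.9 kcal/mol in at least four of five counted steps; the same serves for a further step of the class. This step's own sum, 26.2 kcal/mol, misses the computed 25.1 kcal/mol by 1.1 kcal/mol: outside the margin.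

How often such an estimate holds was counted on some computed cases of the class; for further cases it may hold less often.

B3LYP-D3(BJ)/def2-SVP puts this step's electronic barrier too low: on the same geometries ωB97M-V/def2-TZVP gives 18.8 kcal/mol.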